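`[CuH:1]<-1<-2(<-[CH:4](CN(S(c3ccc(cc3)N)(=O)=O)c3nc4ccc(cc4s3)F)=[CH2:3]2)<-[P](C)(C)CCC[P]1(C)C`

The organic partner is a terminal alkene, held side-on on Cu1 through C3 and C4, and the same copper also carries the hydride H1: `[CuH:1]<-1<-2(<-[CH:4](CN(S(c3ccc(cc3)N)(=O)=O)c3nc4ccc(cc4s3)F)=[CH2:3]2)<-[P](C)(C)CCC[P]1(C)C>>[Cu:1]<-1(<-[P](C)(CCC[P]1(C)C)C)[CH2:3][CH2:4]CN(c1nc2c(cc(cc2)F)s1)S(=O)(=O)c1ccc(cc1)N`. C3 is the unsubstituted end of the alkene. C4 carries a side chain that ends in a sulfonamide, whose nitrogen bears an aminophenylsulfonyl group and a fused aromatic ring system with a fluorine on it. The ligands of Cu1 at the start include bis(dimethylphosphino)propane. This diphosphine closes a chelate ring with Cu1 through its propane chain, and both of its phosphorus atoms stay on the metal in the drawing of the end. What happens here is an insertion of an alkene into a copper-hydrogen bond that leaves copper on the end carbon. In the drawing C4-H1 forms while Cu1-H1 and Cu1-C4 break. The sulfonamide, the aminophenyl ring and the fused ring system keep all their bonds from one drawing to the other.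

Three questions remain open in the drawing. Which alkene carbon takes H1, and which one keeps Cu1? The drawing fixed the direction of addition, the calculation did not find it, and the direction with Cu1 on C4 is not covered here. The side chain offers an amine, a sulfonyl group and a carbon-fluorine bond; does the hydride go to one of these before it goes to the alkene? Whether the hydride would take another group of the molecule first was not examined. Do the electrons of the complex stay paired along the whole path? The complex was taken as a singlet throughout.

Behind energies and geometries stands OrbMol v2 (a neural network potential); the potential was trained to reproduce ωB97M-V/def2-TZVPD, and a small network, taught at that level on copper hydride insertions that leave copper on the inner carbon and on like steps at other metals, but on none that leave copper on the end carbon, corrected both geometries and energies. How much of the transfer of H1 is done at the transition state? C4-H1 stands at 1.63 Å at the saddle. Cu1-H1 is 1.59 Å at the start and 1.62 Å in the transition structure. Does Cu1 let go of C4 on the way to that point? At the start Cu1-C4 is 2.17 Å, at the transition state 2.11 Å. The alkene carbons answer as well: C4-C3 is 1.36 Å at the start and 1.42 Å in the transition state. Bond lengths at the end are not given, as too few were checked.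

What does the insertion cost, and what does it give back? Values are gas-phase electronic energy, measured from the starting form. The forward step carries a barrier that comes to 9.5 kcal/mol. The barrier belongs to a single initial conformer. The end lies 18.8 kcal/mol below the start. The alkyl complex then faces a barrier that comes to 28.3 kcal/mol for the way back. Zero-point energy is missing from the electronic energies, and a hydrogen moves in this step. The remaining steps of the cycle were not calculated.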